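`Clc1cc(Cl)c[n:8]c1.CC(C)[C:3](=[O:6])[O:1][OH:5]`

Bonds to make, N8-O5 and H5-O6, and bonds to break, O5-H5 and O5-O1, all in one drawn reaction: `Clc1cc(Cl)c[n:8]c1.CC(C)[C:3](=[O:6])[O:1][OH:5]>>Clc1cc(Cl)c[n+:8]([O-:5])c1.CC(C)[C:3]([OH:6])=[O:1]`. The step drawn here, read from left to right, is an oxidation of a pyridine at nitrogen to its N-oxide by a peracid.

The ring partner is a six-membered ring with one nitrogen, N8, and chlorine on two of its carbons. Each carbon next to N8 carries hydrogen, and each of those two neighbours is joined in turn to a chlorine-bearing carbon. One further ring carbon, with hydrogen on it, lies between the two chlorine-bearing carbons. N8 is neutral, has two ring neighbours and carries no substituent. The peracid has an isopropyl group on C3. C3 has a double bond to O6 and a single bond to O1, and O1 is joined by a single bond to O5, which bears H5. O5 passes from O1 to N8, and H5 passes from O5 to O6. In the same step C3-O6 drops to a single bond and O1-C3 rises to a double bond. What is new in the products: N8 now bears O5 as a third neighbour, with a formal positive charge on N8 and a formal negative charge on O5, and the peracid has become a carboxylic acid with O1 as its carbonyl oxygen and O6 as its hydroxyl oxygen.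

The geometries come from B3LYP-D3(BJ)/def2-SVP; the barriers, electronic energies in the gas phase, count from the separated molecules. Between B3LYP-D3(BJ)/def2-SVP and ωB97M-V/def2-TZVP this step's barrier moves by +10.7 kcal/mol: from 15.8 kcal/mol to 26.5 kcal/mol. In its class 58 steps are computed alike, median move +10.6 kcal/mol; eight of ten of those steps lie between +10.1 kcal/mol and +12.0 kcal/mol: this step lies inside that span. The class's median added to the barrier at B3LYP-D3(BJ)/def2-SVP estimates the barrier at ωB97M-V/def2-TZVP for a next step computed alike, 1.4 kcal/mol being the allowance: eight of ten or more of the steps counted came within the allowance. Left as they are, this step's two barriers are 10.7 kcal/mol apart; after the median is added the sum, 26.4 kcal/mol, stands 0.1 kcal/mol away, within the allowance. The 58 steps counted do not include this step.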